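For the step `COC(=O)O[C:9]1=[CH:1][C@H:7](C)[N:8]=[N:3][CH2:2]1>>COC(=O)O[C:9](/[CH:1]=[CH:7]/C)=[CH2:2].[N:8]#[N:3]`, how high is the barrier, and how far does the figure differ from one setting of the calculation to the next?

C9 carries the carbonate group through an oxygen atom. C7 carries a methyl group and one hydrogen, and it is the one stereocentre of the reactant. C1, between C9 and C7, carries one hydrogen, and C2 is a methylene carbon with two hydrogens. N3 and N8 carry nothing outside the ring. The reactant is a six-membered ring of four carbon atoms and two nitrogen atoms, with one carbon-carbon double bond and one nitrogen-nitrogen double bond. Going round it, the order is C9, C1, C7, N8, N3, C2, and back to C9. Each of the two saturated ring carbons, C7 and C2, links a nitrogen of the azo unit to a carbon of the alkene unit.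

Setting the two sides of the reaction against each other, the nitrogen pair leaves as dinitrogen, `[N:8]#[N:3]`, so C7-N8 breaks and C2-N3 breaks. N3-N8 rises to a triple bond. C7 and C2 each lose their bond to nitrogen and each take a double bond: C7-C1 rises to a double bond and C9-C2 rises to a double bond. C1-C9 drops to a single bond. The ring is gone, and what remains is the open chain `[CH2:2]=[C:9](/[CH:1]=[CH:7]/C)OC(=O)OC`, a diene with C2 as its methylene end, C9 still carrying the carbonate group and C7 still carrying the methyl group. The C7-C1 double bond is drawn trans, and the stereocentre at C7 is gone. No hydrogen changes its place, and the carbonate group passes through the step untouched, so every change lies in the ring.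

How high is the saddle point between these two ends of the step?

Each number in a solvent rests on single points at the gas-phase geometries, in electronic energy at B3LYP-D3(BJ)/def2-SVP, and is set against the gas phase; the barrier is counted from the minimum at the reactant end of the path; up to 0.5 kcal/mol counts as about the same. The calculation gives this loss of dinitrogen a barrier of 9.1 kcal/mol in the gas phase. In the conductor-like model acetonitrile raises the barrier by 1.2 kcal/mol and toluene raises it by 0.7 kcal/mol. In SMD acetonitrile raises the barrier by 1.9 kcal/mol and toluene raises it by 1.1 kcal/mol. For acetonitrile SMD leaves the barrier 0.7 kcal/mol above the conductor-like model's, the larger of the two gaps between the models. By charge is meant the IAO charge. The labelled atoms are the ring atoms as drawn, C1, C2, C7, C9, N3 and N8, and at them C7-N8 and C2-N3 break, C7-C1 and C9-C2 rise to double bonds, N3-N8 rises to a triple bond and C1-C9 drops to a single bond. Signs aside, the labelled atoms bear about as much charge at the transition state as at the reactant end of the path. Of every 100 steps computed alike whose labelled atoms bear about as much charge, signs aside, at the transition state, acetonitrile in the conductor-like model lowers the barrier in 55, leaves it about the same in 33 and raises it in 12: this step is one of the 12 with the higher barrier; in SMD acetonitrile raises this step's barrier.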